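`C#[C:1][CH2:9][N:5](N)[C:7](N)=O`

Both reactions share one skeleton and one set of changing bonds. In each reactant a methylene carbon, C9, carries an ethynyl group through C1 and is bonded to N5, a nitrogen that also bears an amino group and an acyl carbon, C7. Between reactant and products C7-C1 forms, C9-C1 breaks and N5-C7 breaks, and in the drawn structures C9-N5 rises to a double bond. The four reacting atoms make a ring of four atoms at the transition state, and one product, `C=NN`, is common to both reactions. The only change is the group on C7, an atom that gains one bond and gives up another: an amino group in `C#CCN(N)C(N)=O`, a methyl group in `C#CCN(N)C(C)=O`. The amino reaction is `C#[C:1][CH2:9][N:5](N)[C:7](N)=O>>N[N:5]=[CH2:9].C#[C:1][C:7](N)=O`. How high is each barrier, and which of the changing bonds responds to the exchange?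

On the energies, what follows is electronic energy at B3LYP-D3/TZVP in the gas phase wherever nothing else is named, with each barrier counted from the reactant as the data set optimised it on its own. The energies are the RGD1 data set's own, at B3LYP-D3/TZVP; the set assigned each saddle point to its reaction with a trained classifier and reports no path followed from any of them at a DFT level; bond orders and charges are ours, at B3LYP-D3(BJ)/def2-SVP on the data set's geometries. According to the calculation, going from the methyl member to the amino member raises the barrier in electronic energy at B3LYP-D3/TZVP in the gas phase (above the reactant as the data set optimised it on its own) by 13.5 kcal/mol, from 83.0 kcal/mol to 96.5 kcal/mol.

The varied group stands on C7. The bond to ask about next is N5-C7, which joins C7 to the nitrogen it gives up. For every statement on how far a bond has changed, the bond orders are of Wiberg's kind, in the IAO basis, at B3LYP-D3(BJ)/def2-SVP on the data set's geometries. Set side by side, the share of its change in bond order that N5-C7 has made at the transition state of the methyl member, 49%, is larger than that at the transition state of the amino member, 38%. Within the amino member, at the transition state of the amino member, N5-C7 is less advanced than C7-C1. For the two bonds at C1 in the other member, C9-C1 and C7-C1 are about equally far along at the transition state of the methyl member. Several quantities do not tell the members apart: the two members are about the same in the C7-C1 distance, the N5-C7 distance, the share of its change in bond order that C7-C1 has made and the share of its change in bond order that C9-C1 has made, all at the transition state. On the position of the saddle point, the transition state is central in both members.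

The distances complete the view of the four-atom ring. The optimised saddle point of the amino member has 1.75 Å for C7-C1 and 1.86 Å for C9-C1 and 1.71 Å for N5-C7 at the transition state of the amino member. Its methyl counterpart has 1.78 Å for C7-C1 and 1.92 Å for C9-C1 and 1.74 Å for N5-C7 at the transition state of the methyl member. The bond between the methylene carbon and the alkyne carbon is the one distance that separates them: C9-C1 at the transition state of the amino member, 1.86 Å, is shorter than that bond at the transition state of the methyl member, 1.92 Å.

Where does each step come out in energy on the product side? Computed for the separate products, the reaction energy in electronic energy at B3LYP-D3/TZVP in the gas phase (between the molecules of the two sides, each as the data set optimised it on its own) for the methyl member, 27.0 kcal/mol, is higher than that for the amino member, 25.4 kcal/mol.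

Which distance at the transition state goes with the barrier in this pair? In this pair the lower barrier in electronic energy at B3LYP-D3/TZVP in the gas phase goes with the longer C9-C1 distance at the transition state.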